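Which of the two ring openings of this fluorinated four-membered ketone has the lower barrier, and what sets the two transition states apart?

The starting ring, drawn with labels as `O=[C:9]1[CH:7]=[C:8](c2ccncc2)[C@H:5]1F`, holds four carbons: C9, C7, C8 and C5. C9 is the carbonyl carbon. It is bonded to C7, which carries one hydrogen, and to C5, which carries one hydrogen and the fluorine. C8 carries the pyridine ring, attached through the ring carbon opposite the nitrogen, and C7 and C8 share the double bond of the four-membered ring. The fluorine therefore sits on a carbon next to both the carbonyl carbon and the pyridine-bearing carbon. The E-alkene path starts from `O=[C:9]1[CH:7]=[C:8](c2ccncc2)[C@@H:5]1F`, the same ring drawn with the opposite configuration at C5. The two drawings are mirror images, and either enantiomer can take either path.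

On either path C9-C5 breaks. C9-C7 rises to a double bond, C8-C5 rises to a double bond and C7-C8 drops to a single bond. The open product has a ketene at C9 and C7 and an alkene at C8 and C5. The bonds are the same on both paths, and the fork lies in the alkene geometry. One path is the Z-alkene path, `O=[C:9]1[CH:7]=[C:8](c2ccncc2)[C@H:5]1F>>O=[C:9]=[CH:7]/[C:8](c1ccncc1)=[CH:5]/F`, with the fluorine on C5 across the new double bond from C7 and on the side of the pyridine ring. The other is the E-alkene path, `O=[C:9]1[CH:7]=[C:8](c2ccncc2)[C@@H:5]1F>>O=[C:9]=[CH:7]/[C:8](c1ccncc1)=[CH:5]\F`, with the fluorine on the same side as C7.

The forecaster reasoned that the electronic event would be identical on both paths. It reasoned that any difference would come from whether the fluorine on C5 turned outward from the forming ketene or inward toward it. The forecaster argued that an inward fluorine would bring its filled lone pairs into repulsive overlap with the opening fragment and with C9. It thought that hydrogen would tolerate the inward position easily. It judged that the Z-alkene would arise from outward turning of the fluorine and the E-alkene from inward turning. The forecaster expected that the Z-alkene path would have the lower barrier, and it guessed a figure for the gap.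

What follows is electronic energy at ωB97M-V/def2-TZVP on geometries from B3LYP-D3(BJ)/def2-SVP in the gas phase wherever nothing else is named, with each barrier counted from the reactant at its lowest located minimum. Concerning the order of the two paths, the blind forecast that the Z-alkene path would have the lower barrier holds: the barrier in electronic energy above the reactant at its lowest located minimum at ωB97M-V/def2-TZVP//B3LYP-D3(BJ)/def2-SVP in the gas phase on the E-alkene path, 36.9 kcal/mol, is higher than that on the Z-alkene path, 25.8 kcal/mol. The blind forecast of 6.0 kcal/mol for the gap by which the Z-alkene path would lie below the other, both barriers taken in electronic energy above the reactant at its lowest located minimum at ωB97M-V/def2-TZVP//B3LYP-D3(BJ)/def2-SVP in the gas phase, came out 5.1 kcal/mol too small.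

The Z-alkene path is favoured over the E-alkene path, of the paths computed, and the barrier in electronic energy above the reactant at its lowest located minimum at ωB97M-V/def2-TZVP//B3LYP-D3(BJ)/def2-SVP in the gas phase of the Z-alkene path lies 11.1 kcal/mol below that of the E-alkene path.

To compare the two saddle points, charges are IAO charges and bond orders are Wiberg bond orders in the IAO basis, at B3LYP-D3(BJ)/def2-SVP. The transition state is central in both paths. The next things to set side by side are the breaking bond and its two end atoms. The two paths are about the same in the share of its change in bond order that C9-C5 has made, the charge on C9 and the charge on C5, all at the transition state.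

The two products come next. For the two open molecules, the reaction energy in electronic energy between the separate, relaxed molecules of the two sides at ωB97M-V/def2-TZVP//B3LYP-D3(BJ)/def2-SVP in the gas phase on the E-alkene path, -1.3 kcal/mol, is lower than that on the Z-alkene path, 1.2 kcal/mol. For the pair of barriers at the geometry's own level, the barrier in electronic energy above the reactant at its lowest located minimum at B3LYP-D3(BJ)/def2-SVP in the gas phase on the Z-alkene path, 22.1 kcal/mol, is lower than that on the E-alkene path, 33.8 kcal/mol.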